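Question: how high is the barrier for the addition of `[N-:3]=[N+:5]=[O:9]` to `CC(=O)O[C:4]1=[CH:2]CCC1`, and how does the figure depend on the kind of energy and on the level at which it is quoted?

Read the structures. C4 of the five-membered carbocycle bears the acetoxy group and is double-bonded to C2, which carries one hydrogen. The triatomic partner has N3 at one end, O9 at the other and N5 between them. O9-C4 forms and N3-C2 forms, and the product `CC(=O)O[C@:4]12CCC[C@H:2]1[N:3]=[N:5][O:9]2` has a new five-membered ring fused to the carbocycle. C4-C2 drops to a single bond, and so does N5-O9.

The forecaster reasoned that the triatomic partner is a reluctant dipole with tightly bound pi systems, so the climb should exceed that of ordinary dipoles. It reasoned that the ester oxygen on C4 feeds the double bond and should ease the climb somewhat. For the reaction energy, the forecaster thought that trading pi bonds for sigma bonds should release energy, but that a fragile heterocycle and a very stable free dipole would eat into the gain.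

Before any number, the convention: energies are given in electronic energy at ωB97M-V/def2-TZVP//B3LYP-D3(BJ)/def2-SVP in the gas phase, unless something else is named, and a barrier is counted from the separated molecules. The saddle point, whose reacting atoms form a ring of five atoms, has a barrier in electronic energy above the separated molecules at ωB97M-V/def2-TZVP//B3LYP-D3(BJ)/def2-SVP in the gas phase that comes to 25.8 kcal/mol. On this figure, the blind forecast of 28.0 kcal/mol for the barrier in electronic energy above the separated molecules at ωB97M-V/def2-TZVP//B3LYP-D3(BJ)/def2-SVP in the gas phase came out 2.2 kcal/mol too high. The blind forecast of -14.0 kcal/mol for the reaction energy in electronic energy between the separate, relaxed molecules of the two sides at ωB97M-V/def2-TZVP//B3LYP-D3(BJ)/def2-SVP in the gas phase came out 7.2 kcal/mol too high.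

Now the kind of energy. With the vibrational ground state counted in, going from electronic energy to electronic energy with zero-point energy at B3LYP-D3(BJ)/def2-SVP in the gas phase moves the barrier, counted from the separated molecules, by 0.7 kcal/mol, which counts as about the same. The enthalpy of activation is the difference in enthalpy between the saddle point and the starting molecules, thermal contributions included. For this step, going from electronic energy to enthalpy at B3LYP-D3(BJ)/def2-SVP in the gas phase moves the barrier, counted from the separated molecules, by 0.1 kcal/mol, which counts as about the same. The free energy comes next, where the calculation finds a barrier in free energy (harmonic, 1 atm) above the separated molecules at ωB97M-V/def2-TZVP//B3LYP-D3(BJ)/def2-SVP in the gas phase that comes to 38.2 kcal/mol. Treating the low modes after Grimme leads to a barrier in free energy (low modes after Grimme, 1 atm) above the separated molecules at ωB97M-V/def2-TZVP//B3LYP-D3(BJ)/def2-SVP in the gas phase that comes to 38.1 kcal/mol. Changing the standard state as well yields a barrier in free energy (low modes after Grimme, 1 M) above the separated molecules at ωB97M-V/def2-TZVP//B3LYP-D3(BJ)/def2-SVP in the gas phase that comes to 36.3 kcal/mol.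

Finally the level of theory: keeping the structures of the saddle point and of the minima on both sides as B3LYP-D3(BJ)/def2-SVP gave them, the barrier in electronic energy above the separated molecules in the gas phase is 20.4 kcal/mol at B3LYP-D3(BJ)/def2-SVP, 25.2 kcal/mol at B3LYP/6-31G(d), 28.7 kcal/mol at M06-2X/def2-TZVP, 25.6 kcal/mol at ωB97X-D/6-311+G(d,p) and 25.8 kcal/mol at ωB97M-V/def2-TZVP.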